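The question is which bonds change in this reaction between two molecules and how high its barrier stands. The reaction as drawn, `[CH3:9][OH:4].C[C:6](CCC#N)=[O:7]>>[CH2:9]=[O:4].C[C@H:6](CCC#N)[OH:7]`, has a hydroxyl group on C9 and two carbon groups on C6: a methyl group and a two-carbon chain that ends in a cyano group. As drawn, from left to right, this step is an uncatalysed transfer of two hydrogens from an alcohol to a carbonyl group.

The alcohol, `[CH3:9][OH:4]`, is methanol. Its carbon C9 bears three hydrogens, among them H9, and the oxygen O4, which bears H4. The carbonyl partner, `C[C:6](=[O:7])CCC#N`, is a ketone with a cyano group at the end of its chain. Its carbonyl carbon C6 bears the double-bonded oxygen O7 and the two carbon groups. Neither C6 nor O7 has a hydrogen of its own. Each molecule is neutral as drawn.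

Six atoms react: C9 and O4 of the alcohol, C6 and O7 of the ketone, and the two hydrogens H9 and H4. The alcohol gives up hydrogens from two neighbouring atoms, and the ketone takes them on two neighbouring atoms. H9 passes from carbon to carbon: the H9-C9 bond breaks and the H9-C6 bond forms. H4 passes from oxygen to oxygen: the O4-H4 bond breaks and the H4-O7 bond forms. In the alcohol, C9-O4 rises to a double bond. In the ketone, C6-O7 drops to a single bond. The two other hydrogens on C9 stay in place, and the methyl group, the chain and the cyano group keep all their bonds. The carbon skeleton of each molecule stays whole, and the reaction again gives two molecules, one from each reactant.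

New in the products are `[CH2:9]=[O:4]`, formaldehyde, where C9 bears two hydrogens and a double bond to O4, and `C[C@@H:6]([OH:7])CCC#N`, a secondary alcohol, where C6 bears the former H9 and the hydroxyl group of O7 and the former H4, drawn with one defined configuration.

B3LYP-D3(BJ)/def2-SVP for energies, geometries and harmonic frequencies alike, ideal gases at 298.15 K and 1 atm each; in this class two molecules meet at the saddle point, and barriers count from the separated molecules. From electronic to Gibbs free energy a barrier adds three changes: zero-point energy, thermal enthalpy, and entropy times minus the temperature. This reaction's barrier: 23.3 kcal/mol in electronic energy, 34.2 kcal/mol in free energy; the correction is +10.9 kcal/mol. By itself the entropy term is +14.4 kcal/mol: two molecules that moved freely are one unit at the saddle point, and that motion is now vibration. In the 91 reactions counted for this class the median correction is +9.7 kcal/mol, four in five from +8.9 kcal/mol to +10.4 kcal/mol; here it lies over that range. Adding 9.7 kcal/mol to the electronic barrier of each of these reactions gave the one in free energy to within 0.8 kcal/mol in at least four cases in five: the margin to keep. Here: 33.0 kcal/mol by the sum, 34.2 kcal/mol by the calculation: 1.2 kcal/mol apart, outside the margin. With the geometries unchanged, a better level, ωB97M-V/def2-TZVP, gives this step an electronic barrier of 32.6 kcal/mol.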